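`[H]/N=[C:2](/[O:10]C)[CH2:3][C:12](=O)[N:14]=[CH2:5]` is the starting structure of the first reaction, and `[H]/N=[CH:7]/[N:6](C)[C:13](N)=[O:8]` is that of the second reaction. Each is a single open chain of neutral atoms. What groups does each chain carry?

Take the chain of the first reaction from its imine end. C2 is doubly bonded to a nitrogen that holds one hydrogen, and it also bears the methoxy oxygen O10 and the methylene carbon C3. C3 is joined to the carbonyl carbon C12. C12 has a double bond to its own oxygen and a single bond to N14, and N14 is doubly bonded to the terminal methylene carbon C5. The molecule is a methyl imidate at one end and an acylated methylene imine at the other, with C3 between them.

The chain of the second reaction is built around N6. N6 bears a methyl group, the carbon C7 and the carbonyl carbon C13. C7 holds one hydrogen and is doubly bonded to a nitrogen that holds one hydrogen too. C13 is doubly bonded to O8 and bears an amino group. This is a urea in which one nitrogen is free and the other carries both a methyl group and an imine carbon.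

Which bonds change in the first reaction? The whole of it is drawn as `[H]/N=[C:2](/[O:10]C)[CH2:3][C:12](=O)[N:14]=[CH2:5]>>N=[C:2]=[CH2:3].C[O:10][CH2:5][N:14]=[C:12]=O`. The methoxy oxygen changes its carbon: C5-O10 forms and C2-O10 breaks. The carbon chain is cut where C3-C12 breaks. Three bonds adjust around these: C5-N14 drops to a single bond, C12-N14 rises to a double bond, and C3-C2 rises to a double bond. One bond forms and two break. The reacting atoms are C5, O10, C2, C3, C12 and N14, and at the transition state they form a ring of six atoms.

What is there at the end that was not there at the start? The products are `N=[C:2]=[CH2:3]` and `C[O:10][CH2:5][N:14]=[C:12]=O`. In the former, C2 holds two cumulated double bonds, one to C3 and one to the nitrogen with its hydrogen: a ketenimine. The latter holds an isocyanate group, with N14 doubly bonded to C12 and C12 doubly bonded to its oxygen. N14 carries the methylene carbon C5, which now bears the methoxy group through O10.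

Which bonds change in the second reaction? It is drawn as `[H]/N=[CH:7]/[N:6](C)[C:13](N)=[O:8]>>[H]/N=[CH:7]/[O:8]/[C:13](N)=[N:6]/C`. C7 leaves N6 for O8: C7-O8 forms and C7-N6 breaks. C13-N6 rises to a double bond, and C13-O8 drops to a single bond. One bond forms and one breaks. The reacting atoms are C7, N6, C13 and O8, and at the transition state they form a ring of four atoms. The product `[H]/N=[CH:7]/[O:8]/[C:13](N)=[N:6]/C` is one molecule still. Its carbonyl group is gone, O8 bridges C7 and C13, and N6 is an imine nitrogen that keeps its methyl group. The amino group and the imine nitrogen on C7 stand unchanged.

Where are the two alike, read off the drawings? In each, a carbon-oxygen bond forms at a carbon that is doubly bonded to nitrogen. In each, a group passes from one atom to another within the molecule. In each, a bond between a carbonyl carbon and a nitrogen goes from single to double. In each, an imine nitrogen with one hydrogen keeps its double bond throughout.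

Where are they unlike? In the first reaction the oxygen that takes the new bond belongs to a methoxy group, and the carbonyl oxygen stays doubly bonded. In the second reaction the carbonyl oxygen itself takes the new bond. The first reaction cuts a carbon-carbon bond and a carbon-oxygen bond. The second reaction cuts a carbon-nitrogen bond. The rings at the two transition states have six and four atoms.

How do the two stand in the count of molecules and in the part of hydrogen? By that count, the first reaction turns one molecule into two, the second reaction one into one; in neither is a hydrogen among the atoms whose bonds form or break.

How high is each barrier, and from where is it counted? Each barrier is counted from the minimum at the reactant end of the path; all stand at ωB97M-V/def2-TZVP on geometries from B3LYP-D3(BJ)/def2-SVP in the gas phase. The frequencies at B3LYP-D3(BJ)/def2-SVP give the zero-point and thermal terms; the temperature is 298.15 K. From electronic energy to free energy, the first reaction's barrier in kcal/mol reads 59.7, 57.6 (zero-point energy added), 57.2 (enthalpy), 59.8 (free energy, harmonic, 1 atm), 58.7 (free energy, low modes after Grimme, 1 M). From electronic energy to free energy, the second reaction's barrier in kcal/mol reads 59.5, 57.0 (zero-point energy added), 57.1 (enthalpy), 56.6 (free energy, harmonic, 1 atm), 56.9 (free energy, low modes after Grimme, 1 M).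

What does the zero-point energy do to each barrier? In the calculation, adding zero-point energy moves the first reaction's barrier by -2.1 kcal/mol and the second's by -2.5 kcal/mol: about the same step in both.

What lies between enthalpy and harmonic free energy? As computed, from enthalpy to free energy (harmonic, 1 atm) the first reaction's barrier shifts by +2.6 kcal/mol and the second reaction's by -0.5 kcal/mol; 3.1 kcal/mol lies between the two steps, and the higher one is the first reaction's.

How do the zero-point steps stand among other computed reactions of like kind? For the reaction that splits, -2.1 kcal/mol is the first reaction's zero-point step; the 1,588 computed reactions in which one molecule ends as more have a median of -4.2 kcal/mol, with the first tenth at -6.1 kcal/mol and the last at -2.3 kcal/mol: it lies above the last. For the one that stays whole, the second reaction's zero-point step, -2.5 kcal/mol, lies between the first and the last tenth of the 5,363 computed reactions in which one molecule stays one: median -2.2 kcal/mol, first and last tenth -3.9 kcal/mol and -0.9 kcal/mol.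

What does the change of standard state do? Moving the standard state from 1 atm to 1 M leaves both free-energy barriers as they are: in each reaction one species goes in and one saddle point comes out.

Which barrier stands where at the two ends of the ladder? By the computed numbers, in electronic energy the two barriers lie within 1.0 kcal/mol of each other; in free energy (low modes after Grimme, 1 M) the first reaction's is the higher by 1.8 kcal/mol.

What does a count over many such pairs show? Set beside other pairs, this pair's two zero-point steps are about the same; in 66 of 100 pairs of this kind the zero-point step is the lower for the reaction whose molecule ends as more.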